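How do the two ring closures open to `C/[N+:8]([CH2-:3])=[CH:7]/C` and `C[C:4]#[C:9]C1OCCO1` compare in their barriers and in their transition states?

Two bonds have to form in either orientation, and as drawn no bond breaks outright. In the first molecule, the methylene end C3 carries a formal negative charge and is joined to N8. N8 carries a formal positive charge and a methyl group, and it is double-bonded to C7, which bears a methyl group of its own. In the second molecule, C4 and C9 share a triple bond; C4 bears a methyl group and C9 bears a dioxolane ring. The chain C3, N8, C7 has two ends, the triple bond has two carbons, and so the ends can meet the carbons in two ways.

Path 2 is drawn as `C/[N+:8]([CH2-:3])=[CH:7]/C.C[C:4]#[C:9]C1OCCO1>>C[N:8]1[CH2:3][C:4](C)=[C:9](C2OCCO2)[C@@H:7]1C`. Here C7-C9 forms and C3-C4 forms. The ring of the product holds N8, C3, C4, C9 and C7, five atoms in all, with the dioxolane ring on the carbon joined to C7 and the methyl group on the carbon joined to C3.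

Path 1 is drawn as `C/[N+:8]([CH2-:3])=[CH:7]/C.C[C:4]#[C:9]C1OCCO1>>C[N:8]1[CH2:3][C:9](C2OCCO2)=[C:4](C)[C@H:7]1C`. Here C7-C4 forms and C3-C9 forms. The product ring again has five atoms, now in the sequence N8, C3, C9, C4, C7, with the dioxolane ring on the carbon joined to C3 and the methyl group on the carbon joined to C7.

To follow the new bonds along each path, note that bond orders are Wiberg bond orders in the IAO basis, at B3LYP-D3(BJ)/def2-SVP. As drawn, C7-N8 drops to a single bond in both paths, and C4-C9 drops from a triple to a double bond. The formal charges on C3 and N8 are gone in both products.

Four questions are open. How far has each new bond come at each transition state? How high is each barrier? How far apart do the two barriers lie? What do the two transition states share, and does either path show one new bond running ahead of its partner?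

At the transition state of path 2, the reacting atoms form a ring of five atoms, and the new bonds are C7-C9 and C3-C4. For these two, C7-C9 has covered 20% of the way to its product bond order at the transition state of path 2, and C3-C4 has covered 22% of the way to its product bond order.

Path 1 also has a ring of five reacting atoms at its transition state, with C7-C4 and C3-C9 as the new bonds. Here C7-C4 has covered 20% of the way to its product bond order at the transition state of path 1, and C3-C9 has covered 20% of the way to its product bond order.

Now the heights of the two saddle points. Here the level is ωB97M-V/def2-TZVP//B3LYP-D3(BJ)/def2-SVP in the gas phase, energies are told in electronic energy and a barrier is measured from the complex of the two partners, save where something else is named. Set side by side, the barrier in electronic energy above the complex of the two partners at ωB97M-V/def2-TZVP//B3LYP-D3(BJ)/def2-SVP in the gas phase on path 2, 6.9 kcal/mol, and that on path 1, 7.1 kcal/mol, are about the same. For the gap itself, the barrier in electronic energy above the complex of the two partners at ωB97M-V/def2-TZVP//B3LYP-D3(BJ)/def2-SVP in the gas phase of path 1 and that of path 2 lie 0.2 kcal/mol apart, which counts as about the same. As to a verdict between the two, path 2 and path 1 lie too close to name a winner.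

What do the two transition states have in common? The two paths are about the same in the mean share of their change in bond order that the two forming bonds have made and the synchronicity, all at the transition state. Which of the two new bonds has come further in path 2? At the transition state of path 2, C3-C4 and C7-C9 are about equally far along. And in path 1, which of C3-C9 and C7-C4 has come further? C3-C9 and C7-C4 are about equally far along at the transition state of path 1. Where do the saddle points stand on the way from the starting structures to the products? The transition state is early in both paths.

The products are the isomers `CC1=C(C2OCCO2)[C@H](C)N(C)C1` and `CC1=C(C2OCCO2)CN(C)[C@@H]1C`, which differ in the places of the methyl group and the dioxolane ring on the ring double bond. How do their reaction energies compare? The reaction energy in electronic energy between the minima at the two ends of the path at ωB97M-V/def2-TZVP//B3LYP-D3(BJ)/def2-SVP in the gas phase on path 2, -80.1 kcal/mol, and that on path 1, -80.1 kcal/mol, are about the same.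

One more pair of barriers comes from the method that supplied the geometries. Path 2 has a 5.8 kcal/mol barrier in electronic energy above the complex of the two partners at B3LYP-D3(BJ)/def2-SVP in the gas phase on path 2. Path 1 has a 6.5 kcal/mol barrier in electronic energy above the complex of the two partners at B3LYP-D3(BJ)/def2-SVP in the gas phase on path 1.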